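`C[C:6](O)=[O:9].O[CH:7]=[CH2:1]`

You have two small molecules in front of you, a carboxylic acid and an enol, and you start with the groups on the reacting atoms: the carbonyl carbon C6 carries a methyl group and a hydroxyl group, C7 carries a hydroxyl group and one hydrogen, and its neighbour C1 is a methylene end: `C[C:6](O)=[O:9].O[CH:7]=[CH2:1]>>C[C:6]1(O)[O:9][CH2:1][CH:7]1O`.

A carbon-carbon bond forms, a carbon-oxygen bond forms, a carbon-carbon double bond becomes a single bond and a carbon-oxygen double bond becomes a single bond: this step and the other members of its class, steps that start from two molecules, taken from a public data set and computed anew, share this pattern of bonds. Of a structure only the changing bonds, and which of them have an atom in common, decide on membership; 10 non-hydrogen atoms is the largest member's size.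

Which atom meets which? You read that off the labels. The acid is `C[C:6](=[O:9])O`, with its carbonyl group made up of C6 and O9; the enol is `[CH2:1]=[CH:7]O`, with its double bond between C7 and C1. C6-C7 forms between the two carbons that carry hydroxyl groups. O9-C1 forms between the carbonyl oxygen and the methylene end. C7-C1 drops to a single bond, and C6-O9 drops to a single bond. And the transition state? There the reacting atoms form a ring of four atoms. What is new in the product, `C[C:6]1(O)[O:9][CH2:1][CH:7]1O`? It holds a four-membered ring of C6, O9, C1 and C7, closed by the two new bonds. C6 now bears the methyl group, a hydroxyl group and two ring bonds, C7 a hydroxyl group and one hydrogen, C1 two hydrogens, and O9 stands between C6 and C1.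

Electronic energies in the gas phase, barriers from the separated molecules; both levels on geometries from B3LYP-D3(BJ)/def2-SVP. This step's barrier is 76.2 kcal/mol at B3LYP/def2-SVP and 71.0 kcal/mol at B3LYP-D3(BJ)/def2-SVP: it moves by -5.2 kcal/mol. In its class, 193 steps computed alike, the same change comes to -5.7 kcal/mol in the median and to between -7.1 kcal/mol and -4.8 kcal/mol in eight of ten: this step lies inside that span. What carries over to a next step computed alike is the barrier at B3LYP/def2-SVP plus the class's median, with an allowance of 1.4 kcal/mol, as an estimate of the barrier at B3LYP-D3(BJ)/def2-SVP: eight of ten or more of the counted steps lay inside. Taken as it is, this step's barrier at B3LYP/def2-SVP misses the one at B3LYP-D3(BJ)/def2-SVP by 5.2 kcal/mol; the sum with the median, 70.5 kcal/mol, is 0.5 kcal/mol off, within the allowance. This step belongs to the 193 steps counted.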